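`C[c:4]1o[c:9](C)[cH:8][cH:2]1.C[C:6](C1CC1)=[S:7]`

Six atoms make up the ring in which the bonds change: C4, C2, C8, C9, S7 and C6. They stand labelled in the reaction as drawn, `C[c:4]1o[c:9](C)[cH:8][cH:2]1.C[C:6](C1CC1)=[S:7]>>C[C@@:4]12O[C@@:9](C)([CH:8]=[CH:2]1)[S:7][C@@:6]2(C)C1CC1`.

The step drawn here, read from left to right, is a hetero-Diels-Alder reaction of a diene with a thiocarbonyl compound.

Which bonds change? Two new bonds appear: C4-C6 forms and C9-S7 forms. In `C[C:6](=[S:7])C1CC1`, the carbon-sulfur double bond C6-S7 drops to a single bond. In the five-membered ring of `C[c:4]1[cH:2][cH:8][c:9](C)o1`, C2-C8 rises to a double bond, while C4-C2 and C8-C9 drop to single bonds. The oxygen atom stays bonded to C4 and C9 and becomes a one-atom bridge between them in the product, `C[C@:4]12[CH:2]=[CH:8][C@:9](C)(O1)[S:7][C@@:6]2(C)C1CC1`. The transition state is endo, with the cyclopropyl group on C6 as the reference group.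

That settles the connectivity and leaves the energy. How high is the saddle point? How far does its height depend on the method that evaluates it, and on a surrounding medium? Where does the path end?

Height comes first, and a height needs a convention. Unless the sentence names something else, read every energy as electronic energy at ωB97M-V/def2-TZVP on geometries from B3LYP-D3(BJ)/def2-SVP in the gas phase and every barrier as measured from the separated molecules. Passing the saddle point costs a 14.2 kcal/mol barrier in electronic energy above the separated molecules at ωB97M-V/def2-TZVP//B3LYP-D3(BJ)/def2-SVP in the gas phase.

Does another method give the same height for the same structures? Level after level on the same structures (the saddle point and the minima on both sides, from B3LYP-D3(BJ)/def2-SVP), the barrier in electronic energy above the separated molecules in the gas phase reads 11.0 kcal/mol at B3LYP-D3(BJ)/def2-SVP, 24.6 kcal/mol at B3LYP/6-31G(d), 7.7 kcal/mol at PBE0-D3(BJ)/def2-SVP, 17.8 kcal/mol at ωB97X-D/def2-TZVP and 14.2 kcal/mol at ωB97M-V/def2-TZVP.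

How does each of these compare with the level that supplied the geometries? Three comparisons answer this. In one direction, going from B3LYP-D3(BJ)/def2-SVP to B3LYP/6-31G(d)//B3LYP-D3(BJ)/def2-SVP, in electronic energy in the gas phase, raises the barrier, counted from the separated molecules, by 13.6 kcal/mol. In the same direction, going from B3LYP-D3(BJ)/def2-SVP to ωB97X-D/def2-TZVP//B3LYP-D3(BJ)/def2-SVP, in electronic energy in the gas phase, raises the barrier, counted from the separated molecules, by 6.8 kcal/mol. In the other direction, going from B3LYP-D3(BJ)/def2-SVP to PBE0-D3(BJ)/def2-SVP//B3LYP-D3(BJ)/def2-SVP, in electronic energy in the gas phase, lowers the barrier, counted from the separated molecules, by 3.3 kcal/mol.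

What does a surrounding medium do to the height? Two solvents answer this, each through two continuum models. For the first solvent, the barrier, counted from the separated molecules, moves by 0.7 kcal/mol on the way from the gas phase into a conductor-like polarizable continuum model of acetonitrile, at B3LYP-D3(BJ)/def2-SVP, in electronic energy: the two values count as about the same. With its second model, the barrier, counted from the separated molecules, rises by 1.9 kcal/mol on the way from the gas phase into the SMD (solvation model based on density) continuum model of acetonitrile, at B3LYP-D3(BJ)/def2-SVP, in electronic energy.

The same question goes to the second solvent. Here, the barrier, counted from the separated molecules, moves by 0.4 kcal/mol on the way from the gas phase into a conductor-like polarizable continuum model of toluene, at B3LYP-D3(BJ)/def2-SVP, in electronic energy: the two values count as about the same. With its second model, the barrier, counted from the separated molecules, rises by 2.1 kcal/mol on the way from the gas phase into the SMD (solvation model based on density) continuum model of toluene, at B3LYP-D3(BJ)/def2-SVP, in electronic energy.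

Where, then, does the path end, once both new bonds stand in the bridged product? The calculation gives a reaction energy of 3.8 kcal/mol in electronic energy between the minima at the two ends of the path at B3LYP-D3(BJ)/def2-SVP in the gas phase. The path ends with a reaction energy of -3.7 kcal/mol in electronic energy between the minima at the two ends of the path at ωB97M-V/def2-TZVP//B3LYP-D3(BJ)/def2-SVP in the gas phase.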